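How high is the barrier when the triazole ring of this molecule swings through the plane of its benzene ring? We put the drawing on the board: `[CH3:7][c:4]1[n:2]([n:1]nc1C(=O)Nc1c(C)c(ccc1)Cl)-[c:6]1[c:3](ccc[cH:8]1)[O:9]CC`. The source of both energies and geometries is a neural network potential, OrbMol v2. The bond N2-C6 joins the five-membered triazole ring to the benzene ring, and rotation about that bond is our whole subject. The motion is the passage of two linked aromatic rings through one plane. In the triazole ring, N1 and C4 flank N2; in the benzene ring, C3 and C8 flank C6. Farther out, an ethyl group ends the chain at O9, and the triazole ring holds a carboxamide on the carbon bonded to C4. The amide nitrogen leads on to a third ring, a benzene ring bearing chlorine and a methyl group. Of the four atoms beside the axis, C3 bears an ether oxygen, C8 bears a hydrogen, C4 bears a methyl group and N1 is bare Going through the plane brings C4 past C8 and N1 past C3 We keep our eyes on the methyl hydrogens, H7 among them, and on H8 at C8.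

The drawing leaves much open, and we write the questions beside it. How far do the rings turn from each other at rest? Which contact comes tightest on each side as the rings pass? Does the N2-C6 bond stretch on the way through, and does the angle N1-N2-C6 open to make room? Do the start and the end differ in energy at all?

We take the shape first, walking from one minimum over the top to the other. In the first minimum the twist of one ring against the other is about 65°, at the saddle point 0°, in the second minimum about 65°. At the saddle point the dihedral angle C4-N2-C6-C3 comes to 180°. Now we mark the contacts on the board. Where C4 passes C8, the nearest approach is H7···H8 at 2.02 Å. Where N1 passes C3, the nearest approach is N1···O9 at 2.55 Å. N2-C6 reads 1.44 Å at the saddle point, against 1.42 Å in the first minimum and 1.42 Å in the second minimum. The angle N1-N2-C6 keeps the value 120° from start to end.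

That settles the geometry, and we turn to the energy scale. The potential imitates ωB97M-V with def2-TZVPD. With that scale in hand, we take our reading along the path. Counting starts at the starting minimum, with gas-phase electronic energy. The path over the transition state carries a barrier of 12.3 kcal/mol. One initial conformer lies behind the barrier. End minus start is 0.0 kcal/mol, too little to call one the lower. Only this passage was computed, not the one that brings C4 past C3.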